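Start with the drawing and with the groups on or next to the reacting atoms: `Br[C:6]([CH:9]=[CH2:4])=[CH2:1].O=C[C:3](Cl)=[CH2:7]>>O=C[C@:3]1(Cl)[CH2:1][C:6](Br)=[CH:9][CH2:4][CH2:7]1`. The step drawn here, read from left to right, is a Diels-Alder reaction. What do you have on the left? The diene `[CH2:4]=[CH:9][C:6](=[CH2:1])Br` is a chain of four carbons, C1, C6, C9 and C4, with the double bonds C6-C1 and C4-C9 and a bromine on the inner carbon C6; C1 and C4 are its methylene ends. The dienophile `[CH2:7]=[C:3](Cl)C=O` reacts at its double bond C7-C3: C7 is a methylene end, and C3 bears a chlorine and a formyl group. And on the right? There is one molecule, `O=C[C@@:3]1(Cl)[CH2:7][CH2:4][CH:9]=[C:6](Br)[CH2:1]1`, with a six-membered ring that runs C3, C1, C6, C9, C4, C7 and back to C3. Which bonds are new? Two: C4-C7 forms and C1-C3 forms, each joining an end of the diene to a carbon of the dienophile. Which are gone? No link between two atoms is gone outright, but C6-C1 drops to a single bond, C4-C9 drops to a single bond and C7-C3 drops to a single bond, while C9-C6 rises to a double bond. On the product side C3 is a stereocentre, drawn with one configuration, and the bromine stands on the ring double bond C9-C6. The class is one in which two molecules become one; the two reaction energies told here are taken between the separate, relaxed molecules of the two sides, as the product side's energy less the reactant side's; everything here is at B3LYP-D3(BJ)/def2-SVP in the gas phase, the geometries and harmonic frequencies too; each species counts as an ideal gas at 1 atm, 298.15 K. This step has an electronic reaction energy of -49.1 kcal/mol; in free energy it stands at -30.3 kcal/mol: a correction of +18.8 kcal/mol. By itself the entropy term is +14.8 kcal/mol: of two molecules' translation and rotation only one molecule's is left in the product; the remaining +4.0 kcal/mol of the correction comes from zero-point energy and thermal enthalpy. Leaving the class aside and counting all 22,021 computed steps in which two molecules become one, none larger than 28 non-hydrogen atoms, the median of the corrections is +18.1 kcal/mol and four in five fall between +16.1 kcal/mol and +19.7 kcal/mol; for a similar step of a class not counted here: add 18.1 kcal/mol to its electronic reaction energy; margin 2.0 kcal/mol. That margin comes from the classes counted, most of them cycloadditions, and does not hold for every class: many steps that join two molecules add only about 15 kcal/mol. In this one class 4,078 steps are counted: median correction +18.9 kcal/mol, four fifths of them between +17.3 kcal/mol and +19.7 kcal/mol; this step lies inside that range. To estimate the reaction energy in free energy of a further step of this class, add 18.9 kcal/mol to its electronic reaction energy and allow 1.6 kcal/mol, that range's farthest reach from its median; the two margins come from how far the corrections scatter; the error of the level itself is in neither. Here the rule by the count of molecules yields -31.0 kcal/mol and the calculation -30.3 kcal/mol: a gap of 0.7 kcal/mol, inside that rule's margin of 2.0 kcal/mol. With the class known, -49.1 kcal/mol plus 18.9 kcal/mol comes to -30.2 kcal/mol, which leaves 0.1 kcal/mol to the computed -30.3 kcal/mol, inside the class's margin of 1.6 kcal/mol; of the two the class's rule lands nearer.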